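The molecule is a chain of rings. A piperazinone ring, with a methyl on each nitrogen, hangs by a ring carbon from a benzene ring. The opposite carbon of that benzene ring carries an amino link to a pyrazinone ring, which has its own methyl on nitrogen. A carbon of the pyrazinone is bonded directly to another benzene ring, and an amide joins this ring to a thiophene fused to a saturated carbon ring.

`c1(c(ccc(Cl)[c:7]1[NH:6][C:3](=[O:1])[c:2]1sc2c(CCCC2)[cH:4]1)-c1cn(C)c(=O)c(n1)Nc1ccc(cc1)[C@H]1N(CCN(C1=O)C)C)C`

No bond forms or breaks: this is a rotation around the carbon-nitrogen bond in an N-aryl amide. The bond in question is C3-N6: C3 carries O1 and the thiophene carbon C2, and N6 carries H6 and the ring carbon C7. The origin of both geometries and energies is the neural network potential OrbMol v2. The ring positions beside C7 hold a methyl-bearing carbon and a chlorine-bearing carbon, while C2 is bonded to sulfur and to C4.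

The drawing leaves several questions open. Which atoms on N6 trade places across the carbonyl? How do H6 and C7 pass the carbonyl plane? Does C3-N6 stretch on the way? Does N6 stay flat or fold? Do the carbonyl and C3-C2 respond, and does the thiophene stay in line with the carbonyl? Does the chlorinated ring hold still? How tall is the barrier, and how do start and end compare?

At the start H6 stands on the side of O1, and at the end C7 does. The torsion angle O1-C3-N6-H6 runs from about -10° at the start to 52° in the transition structure and to about -155° at the end. At the transition state the torsion angle O1-C3-N6-C7 comes to -78°; it is about 175° at the start and about -5° at the end. At the saddle point H6 and C7 straddle the carbonyl plane and lean toward O1. At the start C3-N6 is 1.37 Å, at the saddle point 1.45 Å, at the end 1.38 Å. At the start the sum of the three bond angles at N6 is 360°, at the saddle point about 340°, at the end 354°. C3-O1 is 1.22 Å at the start, 1.20 Å in the transition state and 1.21 Å at the end. C3-C2 comes to 1.46 Å in the transition state, against 1.49 Å at the start and 1.48 Å at the end. At the start the twist about C3-C2 (zero when flat) is about 5°, at the saddle point about 0°, at the end about 15°. A turn about C7-N6 comes with the motion.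

OrbMol v2 approximates ωB97M-V with def2-TZVPD. The energies come next. Numbers mean gas-phase electronic energy, measured from the starting minimum. The turn meets a barrier of 19.1 kcal/mol. The barrier comes from one initial conformer. The end lies 4.8 kcal/mol above the start, and the path offers a barrier of 14.3 kcal/mol for the way back. Just one of the two paths over the top was followed.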